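Which bonds have to be made in `CS(=O)(=O)[N:1]=[N+:4]=[N-:9].COC(=O)O[CH:6]=[CH2:3]>>COC(=O)O[C@@H:6]1[N:9]=[N:4][N:1](S(C)(=O)=O)[CH2:3]1`? Two bonds form, N1-C3 and N9-C6, and each joins an end of the azide chain to an end of the carbon-carbon double bond. What has to be broken? No bond is drawn as gone outright; instead N1-N4 drops to a single bond and C3-C6 drops to a single bond. Read the labels with care, as you always should. N1 carries the sulfonyl group, C6 carries the oxygen of the carbonate group, and C3 is the methylene end. N1 therefore joins the methylene end, and the outer nitrogen, N9, joins C6. In the drawn product, C6, N9, N4, N1 and C3 make a ring of five atoms.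

The step drawn here, read from left to right, is a 1,3-dipolar cycloaddition of an azide to an alkene.

Where do the structures come from? The saddle point and the minima on both sides were optimised at B3LYP-D3(BJ)/def2-SVP, and at the saddle point the reacting atoms form a ring of five atoms. Every other level you meet today is a single point on those structures. Two questions are open. How high is the barrier at each level, and how far does the number shift from one level to the next?

The setting, unless another is named: electronic energy, B3LYP-D3(BJ)/def2-SVP, the gas phase, with a barrier measured from the separated molecules.

Start with the level of the geometry. What does the climb cost there? The calculation arrives at a barrier of 13.9 kcal/mol at B3LYP-D3(BJ)/def2-SVP in the gas phase, in electronic energy, above the separated molecules. For the whole step you have a -28.8 kcal/mol reaction energy at B3LYP-D3(BJ)/def2-SVP in the gas phase, in electronic energy, between the separate, relaxed molecules of the two sides.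

Now keep the structures and move on to the next level. What is the barrier here? This single point yields a barrier of 19.2 kcal/mol at M06-2X/6-311+G(d,p)//B3LYP-D3(BJ)/def2-SVP in the gas phase, in electronic energy, above the separated molecules. For the two sides of the step you get a -32.4 kcal/mol reaction energy at M06-2X/6-311+G(d,p)//B3LYP-D3(BJ)/def2-SVP in the gas phase, in electronic energy, between the separate, relaxed molecules of the two sides. And the shift? Going from B3LYP-D3(BJ)/def2-SVP to M06-2X/6-311+G(d,p)//B3LYP-D3(BJ)/def2-SVP, in electronic energy in the gas phase, raises the barrier, counted from the separated molecules, by 5.3 kcal/mol.

One more single point stands on those same structures. What comes out for the barrier? You find a barrier of 24.1 kcal/mol at ωB97X-D/def2-TZVP//B3LYP-D3(BJ)/def2-SVP in the gas phase, in electronic energy, above the separated molecules. The two sides of the step stand at a -26.4 kcal/mol reaction energy at ωB97X-D/def2-TZVP//B3LYP-D3(BJ)/def2-SVP in the gas phase, in electronic energy, between the separate, relaxed molecules of the two sides. What is the shift this time? Going from B3LYP-D3(BJ)/def2-SVP to ωB97X-D/def2-TZVP//B3LYP-D3(BJ)/def2-SVP, in electronic energy in the gas phase, raises the barrier, counted from the separated molecules, by 10.2 kcal/mol.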